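`[H]/N=[CH:2]\[NH:9]C/[C:1](N)=[CH:4]/N`

How far does the barrier of this step differ from one level of theory to the next?

Start with the ring of atoms in which the bonds change: at the saddle point the reacting atoms C1, C4, C2 and N9 form a ring of four atoms, and the step they belong to is `[H]/N=[CH:2]\[NH:9]C/[C:1](N)=[CH:4]/N>>[H]/N=[CH:2]\[CH:4](N)[C:1]1(N)C[NH:9]1`.

Read the reactant along its chain. C2 carries a doubly bonded nitrogen and is joined to N9 by a single bond. N9 is joined to a methylene carbon, and that carbon is joined to C1. C1 bears an amino group and is doubly bonded to C4, which bears an amino group of its own.

Now read the product against that chain. The new bond C2-C4 forms, the new bond N9-C1 forms, N9-C2 breaks, and C1-C4 drops to a single bond. So two bonds form and one breaks. The doubly bonded nitrogen stays on C2, and both amino groups stay on their carbons. The product holds a ring of three atoms as drawn: C1, the methylene carbon and N9.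

The saddle point and the minima on both sides were optimised at B3LYP-D3(BJ)/def2-SVP, and every other level in this answer is a single point on those geometries. That leaves three questions. How high is the barrier at the geometry's own level? What does each other level give for this same saddle point, and for the reaction energy? Which way does each shift go, and by how much?

What follows is electronic energy at B3LYP-D3(BJ)/def2-SVP in the gas phase wherever nothing else is named, with each barrier counted from the minimum at the reactant end of the path. The step has a barrier in electronic energy above the minimum at the reactant end of the path at B3LYP-D3(BJ)/def2-SVP in the gas phase that comes to 69.5 kcal/mol. Beside that barrier stands a 29.0 kcal/mol reaction energy in electronic energy between the minima at the two ends of the path at B3LYP-D3(BJ)/def2-SVP in the gas phase.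

Now take the other levels one at a time. The first single point gives the step a barrier in electronic energy above the minimum at the reactant end of the path at B3LYP/def2-SVP//B3LYP-D3(BJ)/def2-SVP in the gas phase that comes to 70.4 kcal/mol. The same level gives a 29.3 kcal/mol reaction energy in electronic energy between the minima at the two ends of the path at B3LYP/def2-SVP//B3LYP-D3(BJ)/def2-SVP in the gas phase. What is the size of the dispersion term's contribution to the barrier? At B3LYP-D3(BJ)/def2-SVP, in electronic energy, the D3(BJ) dispersion term moves the barrier, counted from the minimum at the reactant end of the path, by 0.8 kcal/mol, which counts as about the same.

Two levels remain, and they share one basis set, a different one from the two so far. The next single point gives the step a barrier in electronic energy above the minimum at the reactant end of the path at M06-2X/def2-TZVP//B3LYP-D3(BJ)/def2-SVP in the gas phase that comes to 72.2 kcal/mol. For the two ends of the path there is a 23.0 kcal/mol reaction energy in electronic energy between the minima at the two ends of the path at M06-2X/def2-TZVP//B3LYP-D3(BJ)/def2-SVP in the gas phase. And the shift against the geometry's own level? Going from B3LYP-D3(BJ)/def2-SVP to M06-2X/def2-TZVP//B3LYP-D3(BJ)/def2-SVP, in electronic energy in the gas phase, raises the barrier, counted from the minimum at the reactant end of the path, by 2.6 kcal/mol.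

In the final single point the same saddle point carries a barrier in electronic energy above the minimum at the reactant end of the path at ωB97M-V/def2-TZVP//B3LYP-D3(BJ)/def2-SVP in the gas phase that comes to 69.8 kcal/mol. The two ends of the path stand at a 22.8 kcal/mol reaction energy in electronic energy between the minima at the two ends of the path at ωB97M-V/def2-TZVP//B3LYP-D3(BJ)/def2-SVP in the gas phase. One shift is still open, the one for this last level. Going from B3LYP-D3(BJ)/def2-SVP to ωB97M-V/def2-TZVP//B3LYP-D3(BJ)/def2-SVP, in electronic energy in the gas phase, moves the barrier, counted from the minimum at the reactant end of the path, by 0.2 kcal/mol, which counts as about the same.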